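Which bonds have to be made and broken in `C=CC[N+:1](=[CH2:8])[O-:7].C/[CH:5]=[CH:6]/[N+](=O)[O-]>>C=CC[N:1]1[CH2:8][C@H:5](C)[C@@H:6]([N+](=O)[O-])[O:7]1`?

The step drawn here, read from left to right, is a 1,3-dipolar cycloaddition of a nitrone to an alkene.

Two bonds have to be made: C8-C5, a new carbon-carbon bond, and O7-C6, a new carbon-oxygen bond. Nothing is broken outright as drawn. Of the drawn double bonds, C8-N1 drops to a single bond, and C5-C6 drops to a single bond. N1-O7 is drawn as a single bond in the nitrone and in the product alike.

Now take the two molecules in turn. In the nitrone, N1 carries three partners: the allyl group, the methylene end C8 through its double bond, and O7 through a single bond. N1 bears the formal positive charge and O7 the formal negative charge. C8 carries two hydrogens and nothing else. The alkene has C5 and C6 as its two carbons, each with one hydrogen. C5 carries a methyl group and C6 a nitro group, and these two groups are drawn trans across the double bond. The methylene end of the nitrone thus meets the methyl-bearing carbon, and the oxygen meets the nitro-bearing carbon. The double bond of the allyl group is drawn unchanged on both sides.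

What is new in the product is a saturated ring of five atoms, running N1, C8, C5, C6, O7. N1 now carries the allyl group and no formal charge, and O7 is neutral too. C5 bears the methyl group and C6 the nitro group, each of these carbons drawn as a stereocentre with a defined configuration.

Counted from the separated molecules: electronic energies, gas phase, geometries from B3LYP-D3(BJ)/def2-SVP throughout. This step's barrier reads 9.7 kcal/mol at M06-2X/def2-TZVP and 9.2 kcal/mol at ωB97M-V/def2-TZVP, a move by -0.5 kcal/mol. The 299 steps of its class computed alike show -0.7 kcal/mol in the median for that change, eight of ten between -1.3 kcal/mol and -0.2 kcal/mol: this step lies inside that span. Add the class's median to a barrier at M06-2X/def2-TZVP: in eight of ten or more of these steps the sum lay within 0.6 kcal/mol of the barrier at ωB97M-V/def2-TZVP; on a next step of the class allow for as much. For this step too the sum came within the allowance: 9.0 kcal/mol, 0.2 kcal/mol from its barrier at ωB97M-V/def2-TZVP.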